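A forecaster given only the drawing could see the structures: `C1[C@H](O)[C@@]2([C@@H](/[CH:2]=[C:8]([O:9][CH2:4][CH:5]=[CH2:7])/C(C)=C/C)[C@@](O)(C)CC[C@]2(C(C1)(C)C)O)C>>C(/C)([C:8]([C@H:2]([C@H]1[C@@](O)(C)CC[C@]2(C(CC[C@@H]([C@@]21C)O)(C)C)O)[CH2:7][CH:5]=[CH2:4])=[O:9])=C/C`. What happens here is a Claisen rearrangement of an allyl enol ether. Two drawn bonds change outright: C4-O9 breaks and C7-C2 forms. Between reactant and product, C8-C2 drops to a single bond, O9-C8 rises to a double bond, C5-C4 becomes a double bond, and C7-C5 drops to a single bond. What the forecaster could not see was any energy or any length at the transition state.

What can be argued from the structures alone? The forecaster reasoned from the barrier of the unsubstituted parent ether. It reasoned that the alkenyl group on C8 would stabilise the developing fragment and would lower the barrier. The forecaster expected the large substituted ring system on C2 to make bond formation there costlier. It concluded that the barrier would lie below the parent's. For the geometry, the forecaster reasoned from the lengths of the parent's transition state. It expected both effects to stretch C4-O9 past the parent's value and to keep C7-C2 long.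

Each of these claims needs a number, and the height of the barrier comes first. The source of geometries and energies is OrbMol v2, which is a neural network potential. Barriers count from the reactant-side minimum, in gas-phase electronic energy, except where stated. For this step the computation gives a 33.5 kcal/mol barrier. The blind guess of 26.0 kcal/mol for the barrier ended up 7.5 kcal/mol too low. The path was followed from a single initial conformer.

What is the energy balance between the two structures? It comes to a reaction energy of -9.1 kcal/mol from one end of the path to the other.

The next thing to establish is what the saddle point looks like, and how far each changing bond has moved there. Throughout, Wiberg bond orders stem from GFN2-xTB. For the two bonds that are drawn as forming and breaking, the saddle point shows a C7-C2 bond order of 0.33 at the saddle point and a C4-O9 bond order of 0.36. On the carbon and oxygen atoms next to them, the same structure has a C8-C2 bond order of 1.39 and an O9-C8 bond order of 1.40. The allyl part of the ring of atoms shows a C5-C4 bond order of 1.44 and a C7-C5 bond order of 1.51.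

Bond orders are one measure, and distances are the other. How long is the bond that breaks? The reactant has a C4-O9 distance of 1.44 Å at the path's reactant end, and the saddle point has a C4-O9 separation of 2.01 Å at the transition state. The guess of 2.03 Å for C4-O9 was 0.02 Å too long.

And what of the new bond? The product has C7-C2 of length 1.55 Å in the path's last minimum, and the saddle point has C7-C2 measuring 2.33 Å in the transition structure. The guess of 2.38 Å for C7-C2 proved 0.05 Å too long. The potential imitates ωB97M-V/def2-TZVPD. To match DFT on similar steps, the energy of the saddle point was lowered by three tenths of a kcal/mol.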